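On seeing `C=[C:4](N)[C:1](=C)C` and `N[NH2:3]`, the forecaster thought of a four-centre exchange in which the nitrogen-hydrogen bond of the second reactant adds across the central carbon-carbon single bond of the first. The drawn structures give the bookkeeping. C1-N3 forms and C4-H3 forms. N3-H3 breaks and C4-C1 breaks. The products are `C=[C:1](C)[NH:3]N` and `C=[CH:4]N`. In the first reactant C1 bears a methyl group and a methylene end, and C4 bears an amino group and a methylene end. In the second reactant N3 is bonded to a second nitrogen.

The forecaster reasoned that cleaving a bond between two unsaturated carbons without any catalyst would be very demanding. It reasoned that conjugation should make this bond strong and short, and that a ring of four reacting atoms should give poor orbital overlap. The lone pair on N3 was expected to gain nucleophilic character from the neighbouring nitrogen, which should soften the cost of the attack on C1. The forecaster argued that the amino group on C4 would make this carbon a poorer carrier of negative charge. It reasoned that C4 is the alpha carbon of the enamine, so protonation there should get no help from the amino group. The forecaster concluded that the barrier should be very high, trimmed only slightly by the softening features.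

On the balance of the two sides, the forecaster judged that the bonds given up and the bonds gained should be about equal in worth. With so small a thermodynamic bias, it expected a central transition state.

For the geometry, the forecaster pictured the attack of N3 on C1 as well advanced. It expected C1-N3 to be somewhat longer than a normal single bond. The forecaster thought that the transfer of hydrogen to carbon should fall behind the bonding of the heavy atoms, so that N3-H3 should be moderately stretched.

The RGD1 data set reports no path followed from this saddle point at a DFT level; it assigned the saddle point to this reaction with a trained classifier. The saddle point and the energies are the set's: electronic energies at B3LYP-D3/TZVP in the gas phase, each side as the set optimised it, each molecule on its own. Ours, at B3LYP-D3(BJ)/def2-SVP on the set's geometries, are the bond orders (Wiberg, IAO basis) and the IAO charges.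

The reacting atoms C1, N3, H3 and C4 form a ring of four atoms at the saddle point. The new bond to nitrogen comes first in this account: the optimised structure has a C1-N3 distance of 1.51 Å at the transition state. On this length, the forecast of 1.55 Å for C1-N3 was 0.04 Å too long, which counts as a hit. Its bond order is the companion number, with C1-N3 with a bond order of 0.89. The bond from nitrogen to hydrogen is the next to inspect, and the saddle point shows an N3-H3 distance of 1.05 Å. The forecast of 1.25 Å for N3-H3 was 0.20 Å too long. The other two sides of the ring are a C4-C1 distance of 2.43 Å and a C4-H3 distance of 1.98 Å.

How far has each bond come in bond order? For the two bonds among heavy atoms, C1-N3 has made 78% of its change in bond order, and C4-C1 has made 78% of its change in bond order. For the two bonds to H3, N3-H3 has made 20% of its change in bond order, and C4-H3 has made 10% of its change in bond order. Over the whole ring, the four forming and breaking bonds have made 46% of their change in bond order on average. As to the position of the saddle point, the blind forecast that the transition state would be central holds: this is a central transition state.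

The energies close the account. Between the two sides the calculation finds a reaction energy of 0.6 kcal/mol. The back reaction faces a 69.6 kcal/mol reverse barrier above the separate products. In the forward direction the saddle point stands as a 70.2 kcal/mol barrier above the separate reactants. Concerning this height, the blind forecast of 85.0 kcal/mol for the barrier was 14.8 kcal/mol too high.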